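In `C[C:4](=O)[N:3](N)[C:8](O)=[O:6]>>C[C:4](=O)[O:6]/[C:8](O)=[N:3]/N`, three groups sit on nitrogen N3 of the reactant: an acetyl group through its carbonyl carbon C4, a carboxylic acid group through its carbon C8, and an amino group. This step is classed by the bonds that change in it: a carbon-oxygen bond forms, a carbon-nitrogen bond breaks, a carbon-nitrogen single bond becomes a double bond and a carbon-oxygen double bond becomes a single bond; the other members are steps that start from one molecule, taken from two public data sets and computed anew, that share this pattern. For the class it counts which bonds change and which of them share an atom, nothing else in the molecule; no member has more than 10 non-hydrogen atoms. The reactant is a hydrazine derivative: N3 bears both carbonyl groups and no hydrogen, and the neighbouring nitrogen bears two hydrogens. Besides its bond to N3, C4 holds a methyl group and a carbonyl oxygen. C8 holds a hydroxyl group and the carbonyl oxygen O6, which stands three bonds from C4 along the path through C8 and N3. In this step the acetyl carbon C4 changes partners: N3-C4 breaks and C4-O6 forms. At C8, N3-C8 rises to a double bond and C8-O6 drops to a single bond. At the saddle point N3, C4, O6 and C8 form a ring of four atoms. In the product the acetyl group sits on O6, which bridges C4 and C8; C8 now bears the hydroxyl group, O6 and a double bond to N3, and N3 bears C8 and the amino group. Barriers from the minimum at the reactant end of the path, in electronic energy, in the gas phase, on geometries optimised at B3LYP-D3(BJ)/def2-SVP. At B3LYP/def2-SVP this step's barrier is 45.6 kcal/mol, at B3LYP-D3(BJ)/def2-SVP 46.2 kcal/mol: a move by +0.6 kcal/mol. The class's own record, 122 steps computed alike: a median move of +0.3 kcal/mol, eight of ten from -0.5 kcal/mol to +1.0 kcal/mol: this step lies inside that span. A small median move, +0.3 kcal/mol: the allowance is what to mind; for a next step computed alike expect the barrier at B3LYP-D3(BJ)/def2-SVP within 0.8 kcal/mol of its barrier at B3LYP/def2-SVP plus the class's median: eight of ten or more of the counted steps lay inside. If nothing is added, this step's barrier at B3LYP/def2-SVP is 0.6 kcal/mol off the one at B3LYP-D3(BJ)/def2-SVP; the sum with the median, 45.9 kcal/mol, is 0.3 kcal/mol off, within the allowance. This step is itself among the 122 steps counted.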